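`C[C:5]#[CH:4].C1CCC([S:1][OH:9])C1>>C/[CH:5]=[CH:4]/[S@:1](C1CCCC1)=[O:9]`

`C[C:5]#[CH:4].Fc1c(F)c(F)c([S:1][OH:9])c(F)c1F>>C/[CH:5]=[CH:4]/[S@:1](c1c(F)c(F)c(F)c(F)c1F)=[O:9]`

The pair shown is made of two reactions of a single class: from left to right as drawn, a syn addition of a sulfenic acid to an alkyne over five centres, giving the vinyl sulfoxide each time.

In the cyclopentyl member and the pentafluorophenyl member alike, the left-hand side holds two molecules: the same terminal alkyne, with a methyl group on C5 and one hydrogen on C4, and a sulfenic acid, in which S1 is bonded to O9 and O9 to H9. The right-hand side of each member holds one molecule, a vinyl sulfoxide, with the methyl group and the former H9 on C5 and with S1 and one hydrogen on C4. Two bonds are new on the right-hand side, C5-H9 and C4-S1, and one is gone, O9-H9. The triple bond C5-C4 of the alkyne drops to a double bond. The bond between sulfur and oxygen, drawn single on the left-hand side, is drawn double on the right-hand side. The one group that is changed is the group on S1: a saturated ring of five carbons in the cyclopentyl member, and a benzene ring bearing five fluorine atoms in the pentafluorophenyl member. On the left-hand side this group sits on S1, an atom whose bonds change, and on the right-hand side it sits on S1 again, next to C4.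

Neither kind of energy has structures of its own: structures and harmonic frequencies are those of B3LYP-D3(BJ)/def2-SVP; a reaction energy is, for both members, the difference between the separate, relaxed molecules of the two sides, left-hand side subtracted from right-hand side; the level B3LYP-D3(BJ)/def2-SVP and the gas phase are common to the four reaction energies; reaction energies are ranked with their signs, the more negative being the lower, and not ranked at 1.0 kcal/mol or less apart; in the zero-point-corrected energy each molecule's electronic energy is raised by the zero-point energy of its harmonic vibrations.

For the reaction energy in electronic energy the calculation returns -27.7 kcal/mol for the cyclopentyl member and -20.4 kcal/mol for the pentafluorophenyl member, so that the cyclopentyl member lies 7.3 kcal/mol lower.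

In the zero-point-corrected energy the cyclopentyl member shows a reaction energy of -24.7 kcal/mol, the pentafluorophenyl member one of -17.5 kcal/mol; the cyclopentyl member's reaction energy is the lower of the two, by 7.2 kcal/mol.

The difference, the pentafluorophenyl member's reaction energy less the cyclopentyl member's, is what a formal exchange would cost or give: the pentafluorophenyl member's reaction forwards together with the cyclopentyl member's backwards.

From electronic energy to the zero-point-corrected energy, +3.0 kcal/mol is the shift of the cyclopentyl member's reaction energy and +2.9 kcal/mol that of the pentafluorophenyl member's; the difference was +7.3 kcal/mol and becomes +7.2 kcal/mol: a change of 0.1 kcal/mol.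

For 217 pairs from 172 reactions of the class, a reaction energy shifts by 2.9 kcal/mol in the median, a difference by 0.1 kcal/mol (sizes only); eight in ten differences change by 0.2 kcal/mol at most; of 144 pairs with a lower member in electronic energy, that member is still the lower in the zero-point-corrected energy in 143, the other one in none, and the call is too close in 1; this pair was itself counted.

If the pair is a new one of this class, take the difference as it stands in electronic energy and use that value in the zero-point-corrected energy: eight pairs out of ten stay within 0.2 kcal/mol; of the 144 ranked pairs the ranking survives in 143; for a single reaction energy the median shift is 2.9 kcal/mol, two times the difference's 0.1 kcal/mol or more; agreement between the two settings is counted; the accuracy of the harmonic treatment is a separate matter.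

Carried over unchanged, this pair's difference would be off by 0.1 kcal/mol, within the 0.2 kcal/mol allowed; and the cyclopentyl member keeps the lower reaction energy from electronic energy to the zero-point-corrected energy.

How often such an estimate holds was counted on some computed cases of the class; for further cases it may hold less often.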